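The forecaster could see the structures, the bonds that change, the level and the medium; it could see no number of the calculation. The reaction as drawn is `C/C=[C:2](/[NH2+:1]c1ccc(Cl)cc1)[O-:8].[OH2:7]>>C/C=[C:2](/[NH:1]c1ccc(Cl)cc1)[OH:8].[OH2:7]`. As drawn, from left to right, this step is a proton transfer step of an addition of a nitrogen nucleophile to a heterocumulene (the proton moves in the zwitterion over one relay molecule). Partner A is `C/C=[C:2](\[O-:8])[NH2+:1]c1ccc(Cl)cc1`, which bears N1, C2, H1 and O8, and partner B is `[OH2:7]`, which bears H7 and O7.

What do the structures show? On the left, C2 carries O8 with a formal negative charge and N1 with a formal positive charge, and H1 stands on N1. On the right, neither N1 nor O8 bears a formal charge, and the former H7 stands on O8. Two bonds must form, H1-O7 and O8-H7, and two must break, H1-N1 and O7-H7.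

What could be foreseen from that alone? The forecaster reasoned that the water would bridge N1 and O8 in a cyclic relay. It reasoned that such a relay would shift two protons with scarcely any motion of the heavy atoms, and that the cost should be low. The forecaster argued that neutralising the two charges should release energy. It expected the step to run downhill, with the transition state lying early, close to the complex of the two partners. The forecaster thought that an early saddle point would leave O7-H7 stretched only modestly and O8-H7 still long.

Now the energies. The level is ωB97M-V/def2-TZVP//B3LYP-D3(BJ)/ma-def2-SVP (with p functions on hydrogen) in a conductor-like polarizable continuum model of water and the energies are given in electronic energy, unless something else is named; a barrier is counted from the separated molecules; the geometries were optimised in that medium too. For the two sides of the step, the calculation reaches a reaction energy in electronic energy between the separate, relaxed molecules of the two sides at ωB97M-V/def2-TZVP//B3LYP-D3(BJ)/ma-def2-SVP (with p functions on hydrogen) in a conductor-like polarizable continuum model of water that comes to -11.8 kcal/mol. The climb to the saddle point appears first as a 9.3 kcal/mol barrier in electronic energy above the complex of the two partners at ωB97M-V/def2-TZVP//B3LYP-D3(BJ)/ma-def2-SVP (with p functions on hydrogen) in a conductor-like polarizable continuum model of water. Next comes a 1.6 kcal/mol barrier in electronic energy above the separated molecules at ωB97M-V/def2-TZVP//B3LYP-D3(BJ)/ma-def2-SVP (with p functions on hydrogen) in a conductor-like polarizable continuum model of water. The blind forecast of 4.0 kcal/mol for the barrier in electronic energy above the separated molecules at ωB97M-V/def2-TZVP//B3LYP-D3(BJ)/ma-def2-SVP (with p functions on hydrogen) in a conductor-like polarizable continuum model of water came out 2.4 kcal/mol too high.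

What does reaching that point ask of each partner? The electronic distortion energy of partner A at B3LYP-D3(BJ)/ma-def2-SVP (with p functions on hydrogen) in a conductor-like polarizable continuum model of water, 13.0 kcal/mol, is smaller than that of partner B, 27.3 kcal/mol. Against this stands an electronic interaction energy of -40.1 kcal/mol between the two distorted partners at the transition state at B3LYP-D3(BJ)/ma-def2-SVP (with p functions on hydrogen) in a conductor-like polarizable continuum model of water.

The geometry is the next question, starting with the bond that H7 makes to O8. Here the calculation has O8-H7 at 0.99 Å at the product end of the path and O8-H7 at 1.18 Å at the transition state. The forecast of 1.35 Å for O8-H7 came out 0.17 Å too long.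

On partner B, the path opens with O7-H7 at 0.99 Å at the reactant end of the path and passes through O7-H7 at 1.25 Å at the transition state. The forecast of 1.10 Å for O7-H7 came out 0.15 Å too short.

The other proton, H1, stands between N1 and O7 in the optimised structure, with H1-N1 at 1.18 Å and H1-O7 at 1.36 Å.

How far along is the saddle point as a whole? By bond order is meant the Wiberg bond order in the IAO basis, by charge the IAO charge, at B3LYP-D3(BJ)/ma-def2-SVP (with p functions on hydrogen). The two bonds to H7 show an O8-H7 bond order of 0.47 at the transition state and an O7-H7 bond order of 0.41. The two bonds to H1 show an H1-O7 bond order of 0.32 and an H1-N1 bond order of 0.56. Between the partners, partner A has given up 0.10 e of charge at the transition state, and partner B has taken up 0.10 e of charge at the transition state. For the H7 transfer, O8-H7 has covered 56% of the way to its product bond order at the transition state, and O7-H7 has covered 53% of the way to its product bond order. For the H1 transfer, H1-O7 has covered 33% of the way to its product bond order, and H1-N1 has covered 31% of the way to its product bond order. The four forming and breaking bonds have made 43% of their change in bond order on average. The path runs in one stage. The blind forecast that the transition state would be early does not hold: the saddle point is central.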